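`[CH:2]#[N+:5][CH2-:3].COC(=O)C[C:4]#[CH:7]>>COC(=O)C[C:4]1=[CH:7][CH2:3][N:5]=[CH:2]1`

`CC[C:2]#[N+:5][CH2-:3].COC(=O)C[C:4]#[CH:7]>>CC[C:2]1=[N:5][CH2:3][CH:7]=[C:4]1CC(=O)OC`

Each of the two reactions drawn here, read from left to right, is a 1,3-dipolar cycloaddition of a nitrile ylide to an alkyne.

The single change between the two structures lies on C2 of the nitrile ylide: the hydrogen member carries a hydrogen atom there, and the ethyl member carries an ethyl group. In either ylide, C2 is triply bonded to N5, and N5, with a formal positive charge, is bonded to C3, a methylene end with a formal negative charge. The alkyne partner is the same molecule in both reactions, a terminal alkyne with a methyl ester in its side chain: C7 is the terminal carbon with one hydrogen, and C4 bears a methylene group that links it to the ester group. Two bonds form, C2-C4 and C3-C7, and no bond is drawn as breaking. C4-C7, a triple bond in the alkyne, is a double bond in the product. The changed group therefore sits directly on a reacting atom, C2, one end of the new bond to C4. Each product is a five-membered ring of C2, C4, C7, C3 and N5, in which N5 is doubly bonded to C2 and C3 is a ring methylene. The ester side chain remains on C4 in both products, and the ethyl group of the ethyl member remains on C2.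

Every barrier below is an electronic energy in the gas phase; gaps of 1.0 kcal/mol or less are left uncalled; for either member a barrier is the height above the separated molecules; the geometries come from B3LYP-D3(BJ)/def2-SVP for both levels.

The barriers at M06-2X/def2-TZVP are 7.9 kcal/mol for the hydrogen member and 6.2 kcal/mol for the ethyl member: the two lie 1.7 kcal/mol apart, and the ethyl member has the lower barrier.

At ωB97M-V/def2-TZVP one finds a barrier of 7.4 kcal/mol for the hydrogen member and of 5.5 kcal/mol for the ethyl member: the two lie 1.9 kcal/mol apart, and the ethyl member has the lower barrier.

Set against M06-2X/def2-TZVP, ωB97M-V/def2-TZVP moves the hydrogen member's barrier by -0.5 kcal/mol and the ethyl member's by -0.7 kcal/mol; the gap, the ethyl member's barrier less the hydrogen member's, goes from -1.7 kcal/mol to -1.9 kcal/mol: a move of 0.2 kcal/mol.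

Taking the counted pairs of the class together, 218 pairs of 239 reactions, the same change of level moves a barrier by 0.4 kcal/mol in the median and a pair's gap by 0.2 kcal/mol, sizes without sign; eight of ten gaps move by 0.3 kcal/mol or less; where the gap is called at M06-2X/def2-TZVP, in 131 pairs, the order holds at ωB97M-V/def2-TZVP in 126, turns in none and is too close to call in 5; this pair is among those counted.

Turning to a further pair of the class, the gap at M06-2X/def2-TZVP stands for the gap at ωB97M-V/def2-TZVP, give or take 0.3 kcal/mol in eight cases of ten; the barriers themselves move at least twice as far: 0.4 kcal/mol in the median against 0.2 kcal/mol; none of these numbers says how accurate either level is.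

For this pair the gap's move is 0.2 kcal/mol: within the 0.3 kcal/mol that covers eight cases of ten; the pair's order holds: the ethyl member has the lower barrier at M06-2X/def2-TZVP and at ωB97M-V/def2-TZVP.

How often such an estimate holds was counted on some computed cases of the class; for further cases it may hold less often.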